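Which bonds change in `C[C:3](C)([S@@+:2](c1cccc([N+](=O)[O-])c1)[CH2-:7])[CH3:8]>>O=[N+]([O-])c1cccc([S:2][CH3:7])c1.C[C:3](C)=[CH2:8]`, and how high is the barrier of this step? H8-C7 has to be made, and H8-C8 and C3-S2 have to be broken. As drawn, from left to right, this step is an alpha',beta elimination of a free sulfonium ylide over five centres, the ylide carbon taking the beta hydrogen, giving an alkene and a sulfide. The reactant has a formal positive charge on S2 and a formal negative charge on C7. S2 carries three carbon substituents: C7, a methylene carbon with two hydrogens; C3, the quaternary centre of a tert-butyl group; and a carbon of a benzene ring. That ring has a nitro group meta to S2. S2 is drawn as a stereocentre. C3 bears S2, two methyl groups and C8, a third methyl carbon. H8 is one of the three hydrogens on C8. C7 and C8 are joined only through S2 and C3, so the hydrogen crosses between two carbons that share no bond. C8-C3 rises to a double bond. In the alkene, C3 bears two methyl groups and C8 is a methylene end. In the sulfide, S2 is neutral and bonded to the ring and to C7, which is now a methyl carbon carrying the former H8. Barriers from the reactant at its lowest located minimum, in electronic energy, in the gas phase, on geometries optimised at B3LYP-D3(BJ)/def2-SVP. This step's barrier reads 9.4 kcal/mol at B3LYP-D3(BJ)/def2-SVP and 13.0 kcal/mol at B3LYP-D3(BJ)/def2-TZVP, a move by +3.6 kcal/mol. Its class, 62 steps computed alike, has a median of +3.5 kcal/mol for that change, with eight of ten from +3.1 kcal/mol to +4.0 kcal/mol: this step lies inside that span. On a next step computed alike the B3LYP-D3(BJ)/def2-SVP barrier and the class's median together estimate the barrier that B3LYP-D3(BJ)/def2-TZVP would give, allowance 0.5 kcal/mol: the sum lay that near in eight of ten or more of the steps counted. Taken as it is, this step's barrier at B3LYP-D3(BJ)/def2-SVP misses the one at B3LYP-D3(BJ)/def2-TZVP by 3.6 kcal/mol; the sum with the median, 12.9 kcal/mol, is 0.1 kcal/mol off, within the allowance. This step is one of the 62 steps counted. B3LYP-D3(BJ)/def2-TZVP puts this step's barrier too low: on the same geometries ωB97M-V/def2-TZVP gives 20.3 kcal/mol.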